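In `Cl[c:3]1[cH:1][cH:6][cH:4]o1` the chlorine sits on C3, one of the two ring carbons next to the ring oxygen; the other, C4, bears a hydrogen. In `C[N:8]=[O:7]` a methyl group sits on N8, which is doubly bonded to O7. The product `C[N:8]1[O:7][C@H:4]2[CH:6]=[CH:1][C@:3]1(Cl)O2` shows what must happen: C3-N8 forms, C4-O7 forms, and C1-C6 rises to a double bond. The reacting atoms form a ring of six at the transition state, which is endo.

How high should the climb be? The forecaster reasoned that the chlorine on C3 would make the ring somewhat slower to react. It expected the fully substituted centre arising at C3 to add to the barrier. The forecaster judged that the small methyl group on N8 would leave the barrier at a middling level.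

What of the reaction energy? The forecaster reasoned that two new single bonds would be paid for with the ring's cyclic stabilisation, which it thought to be weak. It expected a real gain from giving up the weak nitrogen-oxygen double bond, but it thought that the bicyclic frame and the weak nitrogen-oxygen single bond would take part of that gain back.

A convention comes before any energy: barriers are counted from the separated molecules; unless something else is named they are given in electronic energy, in the gas phase, at ωB97M-V/def2-TZVP//B3LYP-D3(BJ)/def2-SVP. On that footing the saddle point stands for an 18.0 kcal/mol barrier in electronic energy above the separated molecules at ωB97M-V/def2-TZVP//B3LYP-D3(BJ)/def2-SVP in the gas phase. As to this height, the blind forecast of 17.0 kcal/mol for the barrier in electronic energy above the separated molecules at ωB97M-V/def2-TZVP//B3LYP-D3(BJ)/def2-SVP in the gas phase lies 1.0 kcal/mol under the calculated value and counts as a hit. The product side gives a reaction energy of -7.6 kcal/mol in electronic energy between the separate, relaxed molecules of the two sides at ωB97M-V/def2-TZVP//B3LYP-D3(BJ)/def2-SVP in the gas phase. The blind forecast of -10.0 kcal/mol for the reaction energy in electronic energy between the separate, relaxed molecules of the two sides at ωB97M-V/def2-TZVP//B3LYP-D3(BJ)/def2-SVP in the gas phase lies 2.4 kcal/mol under the calculated value.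

What does the kind of energy change? With the vibrations counted in, going from electronic energy to electronic energy with zero-point energy at B3LYP-D3(BJ)/def2-SVP in the gas phase raises the barrier, counted from the separated molecules, by 2.1 kcal/mol. The enthalpy of activation is the difference in heat content between the saddle point and the starting point, thermal terms included. For it, going from electronic energy to enthalpy at B3LYP-D3(BJ)/def2-SVP in the gas phase moves the barrier, counted from the separated molecules, by 0.8 kcal/mol, which counts as about the same. One step on, going from electronic energy to free energy (low modes after Grimme, 1 atm) at B3LYP-D3(BJ)/def2-SVP in the gas phase raises the barrier, counted from the separated molecules, by 15.5 kcal/mol. Changing the standard state as well, the calculation arrives at a 31.7 kcal/mol barrier in free energy (low modes after Grimme, 1 M) above the separated molecules at ωB97M-V/def2-TZVP//B3LYP-D3(BJ)/def2-SVP in the gas phase.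

From where is the count taken? The two partners can meet in a complex ahead of the saddle point, and from there the same saddle point means a 21.2 kcal/mol barrier in electronic energy above the complex of the two partners at ωB97M-V/def2-TZVP//B3LYP-D3(BJ)/def2-SVP in the gas phase.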